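Question: in `C[C@:8]12C(CO)=[CH:7][C@H:6]([N:4]=[N:1]1)[N:2]=[N:10]2>>C[c:8]1c(CO)[cH:7][cH:6][n:4][n:1]1.[N:2]#[N:10]`, read from left to right, which bonds change, and where does this step stand among the steps of its class?

C8 carries a methyl group and is joined to N1, N10 and the ring carbon that bears the hydroxymethyl group; C6 carries one hydrogen and is joined to N2, N4 and C7. The step drawn here, read from left to right, is a retro-Diels-Alder loss of dinitrogen from the bicyclic adduct of an azine and an alkyne.

The reactant `C[C@:8]12[N:10]=[N:2][C@H:6]([CH:7]=C1CO)[N:4]=[N:1]2` is a cage with C8 and C6 as its bridgeheads and three bridges of two atoms each: N1 and N4, N10 and N2, and C7 with the carbon that bears the hydroxymethyl group. Each of the three bridges is drawn with a double bond, and any two of them close a six-membered ring. On the product side, C8-N10 breaks and N2-C6 breaks, and the drawing shows no new bond between atoms that were apart. N10 and N2 leave as dinitrogen `[N:2]#[N:10]`, where N10-N2 is a triple bond. The other product, `C[c:8]1[n:1][n:4][cH:6][cH:7]c1CO`, is a single six-membered ring of C8, N1, N4, C6, C7 and the carbon with the hydroxymethyl group. C8-N1, C6-N4 and C6-C7, single bonds in the reactant, gain double-bond character. C8 and C6 are stereocentres as drawn in the reactant and ring atoms with three neighbours each in this product.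

Both levels are run on one set of geometries, from B3LYP-D3(BJ)/def2-SVP; by reaction energy is meant the difference between the separate, relaxed molecules of the two sides; the energies are electronic, in the gas phase. This step's reaction energy is -63.9 kcal/mol at B3LYP/def2-SVP and -58.7 kcal/mol at B3LYP-D3(BJ)/def2-SVP; the shift is +5.2 kcal/mol. Over 54 counted steps of this class, the median shift is +5.2 kcal/mol and eight of ten fall between +5.0 kcal/mol and +5.4 kcal/mol; this step, one of those counted, lies inside that span. For a further step in this class, the class's rule gives that step's reaction energy at B3LYP-D3(BJ)/def2-SVP as the one at B3LYP/def2-SVP plus 5.2 kcal/mol, with a margin of 0.2 kcal/mol (how far that span reaches from its median); the margin is on the shift between the two levels alone, not on how accurate either level is. On this step -63.9 kcal/mol plus 5.2 kcal/mol gives -58.7 kcal/mol, which is the value computed at B3LYP-D3(BJ)/def2-SVP to the tenth; if the 5.2 kcal/mol is left out, the gap comes to 5.2 kcal/mol.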